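Start with what sits on the atoms that must react. One molecule is `[N-:10]=[N+:2]=[O:3]`, a chain of three atoms: N10 at one end with a formal negative charge, N2 in the middle with a formal positive charge, and O3 at the other end. The other molecule, `C=CCOC(=O)C=C`, holds two carbon-carbon double bonds, one at each end of an ester group. Labelled at its allyl end it reads `C=CC(=O)OC[CH:5]=[CH2:7]`: C5 carries a methylene group bound to the ester oxygen, and C7 is a plain methylene end. Labelled at its acrylate end it reads `C=CCOC(=O)[CH:4]=[CH2:6]`: C4 is bonded directly to the carbonyl carbon of the ester group, and C6 is again a plain methylene end.

Which bonds can the chain make? Either double bond can take up both of its ends, in either sense, and each of the four products holds a ring of five atoms. Path 1 leads to `C=CC(=O)OC[C@H:5]1[CH2:7][O:3][N:2]=[N:10]1`: O3-C7 forms and N10-C5 forms. Path 3 leads to `C=CCOC(=O)[C@H:4]1[CH2:6][N:10]=[N:2][O:3]1`: O3-C4 forms and N10-C6 forms. Path 2 leads to `C=CC(=O)OC[C@@H:5]1[CH2:7][N:10]=[N:2][O:3]1`: O3-C5 forms and N10-C7 forms. Path 4 leads to `C=CCOC(=O)[C@@H:4]1[CH2:6][O:3][N:2]=[N:10]1`: O3-C6 forms and N10-C4 forms. On every path O3-N2 drops to a single bond, and so does the carbon-carbon double bond that reacts, while the other double bond of the molecule stays as drawn. On paths 3 and 4 the transition state is s-cis: the carbonyl oxygen lies on the same side of its bond to C4 as the double bond.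

What order should the four paths take? The forecaster reasoned that electronic matching between the dipole and each double bond would decide the ranking. It judged, probably mistakenly, that N10 would be the nucleophilic end and that O3 would be the electrophilic end: in the usual picture of this dipole, the oxygen is the nucleophilic end and the terminal nitrogen the electrophilic one. It reasoned that C6 would be the electrophilic site of the conjugated double bond. On that reasoning, path 3 should pair N10 with C6 and should have the lowest barrier. Path 4 should have a higher barrier than path 3 with part of the activation by the ester group lost. The forecaster expected that both allyl paths would have higher barriers still with no activating group on C5 or C7. Path 2 should have the lower barrier of that pair with N10 on the unsubstituted C7. Path 1 should have the highest barrier of all with N10 on the substituted C5.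

The setting, unless another is named: electronic energy, ωB97M-V/def2-TZVP//B3LYP-D3(BJ)/def2-SVP, the gas phase, with a barrier measured from the separated molecules. On the ranking of the four, the blind forecast that the barriers would rise in the order path 3, path 4, path 2 and path 1 stays open: the calculation does not settle it: in rising order of the barrier in electronic energy above the separated molecules at ωB97M-V/def2-TZVP//B3LYP-D3(BJ)/def2-SVP in the gas phase: path 4, 27.2 kcal/mol, and path 2, 27.7 kcal/mol, and path 1, 27.8 kcal/mol, and path 3, 28.0 kcal/mol, about the same.

The four barriers span a range of 0.8 kcal/mol between the lowest and the highest value of the barrier in electronic energy above the separated molecules at ωB97M-V/def2-TZVP//B3LYP-D3(BJ)/def2-SVP in the gas phase in the series. Path 4 and path 2 lie too close to name a winner. Put as a gap, the barrier in electronic energy above the separated molecules at ωB97M-V/def2-TZVP//B3LYP-D3(BJ)/def2-SVP in the gas phase of path 4 and that of path 2 lie 0.5 kcal/mol apart, which counts as about the same.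

How far have the new bonds come at the saddle points? The bond orders are of Wiberg's kind, in the IAO basis, at B3LYP-D3(BJ)/def2-SVP. The transition state is central in all four paths. O3-C7 stands at 38% of its change in bond order at the transition state of path 1, and N10-C5 stands at 43% of its change in bond order. Turning to the acrylate double bond, O3-C4 stands at 34% of its change in bond order at the transition state of path 3, and N10-C6 stands at 50% of its change in bond order. Put as a plain statement of position, N10-C6 is further along than O3-C4 at the transition state of path 3. Back on the allyl double bond, O3-C5 stands at 34% of its change in bond order at the transition state of path 2, and N10-C7 stands at 46% of its change in bond order. For the remaining acrylate path, O3-C6 stands at 43% of its change in bond order at the transition state of path 4, and N10-C4 stands at 43% of its change in bond order.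

How evenly do the two new bonds grow across the series? In rising order of the synchronicity at the transition state: path 3, 0.81, and path 2, 0.86, about the same; path 1, 0.94; path 4, 1.00.

Past the saddle points stand the four rings themselves. For these, in rising order of the reaction energy in electronic energy between the separate, relaxed molecules of the two sides at ωB97M-V/def2-TZVP//B3LYP-D3(BJ)/def2-SVP in the gas phase: path 2, -12.9 kcal/mol; path 1, -11.8 kcal/mol; path 3, -9.1 kcal/mol, and path 4, -8.4 kcal/mol, about the same.

Four further barriers stand beside the ones above. The calculation also holds a barrier of 22.1 kcal/mol in electronic energy above the separated molecules at B3LYP-D3(BJ)/def2-SVP in the gas phase on path 1. Beside that stands a barrier of 22.2 kcal/mol in electronic energy above the separated molecules at B3LYP-D3(BJ)/def2-SVP in the gas phase on path 3. Next comes a barrier of 21.8 kcal/mol in electronic energy above the separated molecules at B3LYP-D3(BJ)/def2-SVP in the gas phase on path 2. The fourth entry is a barrier of 22.2 kcal/mol in electronic energy above the separated molecules at B3LYP-D3(BJ)/def2-SVP in the gas phase on path 4.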